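Notes to self on `[CH:2]#[N+:3][CH2-:8].C[N:5](C)/[CH:4]=[CH:1]/C=O>>C[N:5](C)[C@H:4]1[CH:2]=[N:3][CH2:8][C@@H:1]1C=O`. Reading the drawn structures: `[CH:2]#[N+:3][CH2-:8]` is a three-atom chain, C2 at one end bearing a hydrogen, N3 in the middle with the formal positive charge, C8 at the other end as a methylene carbon with the formal negative charge. The partner `C[N:5](C)/[CH:4]=[CH:1]/C=O` has a double bond between C4 and C1. C4 carries the dimethylamino nitrogen N5, and C1 carries the aldehyde group.

The product `C[N:5](C)[C@H:4]1[CH:2]=[N:3][CH2:8][C@@H:1]1C=O` is a five-membered ring. Two bonds form: C2-C4 forms and C8-C1 forms. C4-C1 drops to a single bond, and C2-N3 drops from a triple to a double bond. C4 and C1 both end up as stereocentres, with the amino group and the aldehyde group on neighbouring ring carbons. At the saddle point the aldehyde's carbonyl group is s-cis to the reacting C4-C1 double bond.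

All stationary points were optimised at B3LYP-D3(BJ)/def2-SVP, and every other level below is a single point on those structures. Open questions: how high is the barrier at the geometry's own level, what does each other level give, and what is the energy of reaction?

Convention for everything that comes next: barriers are counted from the separated molecules; unless something else is named they are given in electronic energy, in the gas phase, at B3LYP-D3(BJ)/def2-SVP.

At the geometry's own level the step has a 5.6 kcal/mol barrier in electronic energy above the separated molecules at B3LYP-D3(BJ)/def2-SVP in the gas phase. Going to the ring product comes with a -52.3 kcal/mol reaction energy in electronic energy between the separate, relaxed molecules of the two sides at B3LYP-D3(BJ)/def2-SVP in the gas phase.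

Same functional name, other basis set: the single points yield a 3.3 kcal/mol barrier in electronic energy above the separated molecules at B3LYP-D3(BJ)/6-31G(d)//B3LYP-D3(BJ)/def2-SVP in the gas phase. Against the starting level, in electronic energy in the gas phase, the change from B3LYP-D3(BJ)/def2-SVP to B3LYP-D3(BJ)/6-31G(d)//B3LYP-D3(BJ)/def2-SVP lowers the barrier, counted from the separated molecules, by 2.3 kcal/mol.

Now the three levels with the triple-zeta basis, one after another. The next one has a 7.3 kcal/mol barrier in electronic energy above the separated molecules at M06-2X/def2-TZVP//B3LYP-D3(BJ)/def2-SVP in the gas phase. As a shift, in electronic energy in the gas phase, the change from B3LYP-D3(BJ)/def2-SVP to M06-2X/def2-TZVP//B3LYP-D3(BJ)/def2-SVP raises the barrier, counted from the separated molecules, by 1.7 kcal/mol. Its value for the whole step is a -57.4 kcal/mol reaction energy in electronic energy between the separate, relaxed molecules of the two sides at M06-2X/def2-TZVP//B3LYP-D3(BJ)/def2-SVP in the gas phase.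

Then I note a 4.8 kcal/mol barrier in electronic energy above the separated molecules at PBE0-D3(BJ)/def2-TZVP//B3LYP-D3(BJ)/def2-SVP in the gas phase. Here in electronic energy in the gas phase, the change from B3LYP-D3(BJ)/def2-SVP to PBE0-D3(BJ)/def2-TZVP//B3LYP-D3(BJ)/def2-SVP moves the barrier, counted from the separated molecules, by 0.8 kcal/mol, which counts as about the same.

The remaining entry is an 8.8 kcal/mol barrier in electronic energy above the separated molecules at ωB97X-D/def2-TZVP//B3LYP-D3(BJ)/def2-SVP in the gas phase. For this one, in electronic energy in the gas phase, the change from B3LYP-D3(BJ)/def2-SVP to ωB97X-D/def2-TZVP//B3LYP-D3(BJ)/def2-SVP raises the barrier, counted from the separated molecules, by 3.2 kcal/mol.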